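Here is the step: `[RhH2+:6]<-1<-2(<-[P:3](CCC[P:1]1(C)C)(C)C)(<-[CH2:2]=[CH:4]2c1cc(ccc1-c1n(CC=C)c(=O)c2c(c1)cccc2)OC)<-[OH]C>>[RhH+:6]<-1([C@H:4]([CH3:2])c2cc(ccc2-c2n(CC=C)c(c3c(cccc3)c2)=O)OC)(<-[OH]C)<-[P:1](CCC[P:3]1(C)C)(C)C` Walk it from the allyl group on the ring nitrogen of the isoquinolone to the ring carbon beside that nitrogen, which carries an aryl ring with a methoxy group. On the neighbouring carbon of that aryl ring sits the vinyl group, C4 and C2, and its end reaches Rh6. Arrows mark atoms through which ligands lend electrons to the metal, and neighbouring carbons with arrows are held side-on as one unit. The neural network potential OrbMol v2 supplied energies and geometries. At the start Rh6 holds bis(dimethylphosphino)propane and methanol. Rh6 also carries H6 and a further hydride. What happens here is an insertion of an alkene into one rhodium-hydrogen bond of a cationic dihydride. C2-H6 forms while Rh6-H6 and Rh6-C2 turn into an agostic contact. Though it is not drawn, at the end H6 and C2 are still held by Rh6, an agostic contact. The alkene starts lined up with the bond from Rh6 to H6, so no turn is in the barrier.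

Given the drawing, the type of step and a note on the start, and no number, the forecaster judged that H6 would migrate to the terminal C2 while the benzylic C4 stayed on Rh6 as a secondary alkyl. It reasoned that the electron-rich phosphines left the hydrides labile and that the positive charge made the alkene a good hydride acceptor, so it looked for a low saddle. It thought the aryl ring on C4 would help by carrying developing charge, and that the crowding from the biaryl substituent would mostly ease as the side-on alkene became a single metal-carbon bond. It weighed the new carbon-hydrogen bond and the sigma bond gained from the pi bond against the lost metal-hydride bond and the lost alkene hold, and called the step moderately downhill. An easy, downhill step suggested to it an early to middling saddle, with H6 still clearly held by Rh6.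

OrbMol v2 aims to copy ωB97M-V/def2-TZVPD; a small network taught at this level on like steps corrected the electronic energies. The whole carries one positive charge overall, and no counterion was included, and one arrangement of the ligands was computed. Values are gas-phase electronic energy, counted from the starting form. The step takes a climb of 2.6 kcal/mol to the saddle point. The barrier comes from a single initial conformer. The guess of 6.0 kcal/mol for the barrier turned out 3.4 kcal/mol too high. The second minimum sits 2.5 kcal/mol below the first. The forecast of -9.0 kcal/mol for end minus start was 6.5 kcal/mol too low. The same saddle costs 5.1 kcal/mol for the reverse step. In one direction, forward or back, the barrier is near the error of the method. Electronic energies hold no zero-point energy, and a hydrogen moves in this step.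

Rh6-H6 runs from 1.58 Å through 1.62 Å at the top to 1.83 Å. On Rh6-H6 at the saddle the forecaster said 1.68 Å, which is 0.06 Å too long. Rh6-C2 goes from 2.26 Å through 2.24 Å at the top to 2.31 Å. C2-H6 is 1.19 Å at the finish. No length is given for C2-H6 at the saddle point, where the method is less certain. At the outset C4-C2 is 1.38 Å, at the top 1.42 Å, at the finish 1.49 Å. At the top Rh6-C4 is 2.19 Å, at the finish 2.08 Å. The angle Rh6-H6-C2 is 73° at the outset, about 90° at the top and 98° at the finish. At the outset Rh6-P1 is 2.36 Å, at the top 2.33 Å, at the finish 2.24 Å. Rh6-P3 comes to 2.29 Å at the top, against 2.26 Å at the outset and 2.34 Å at the finish.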